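`C[SiH:5](C)[O:3]/[C:7](C(F)(F)F)=[CH:1]\[C:6](c1ccccn1)=[O:8]`

Which bonds change when the silicon atom Si5 passes from O3 to O8 in `C[SiH:5](C)[O:3]/[C:7](C(F)(F)F)=[CH:1]\[C:6](c1ccccn1)=[O:8]>>C[SiH:5](C)[O:8]/[C:6](c1ccccn1)=[CH:1]\[C:7](C(F)(F)F)=[O:3]`, and how high is the barrier of that step?

At silicon, O8-Si5 forms and O3-Si5 breaks, and these are the two bonds that appear or vanish outright. Four further bonds change order: C6-C1 rises to a double bond, C7-O3 rises to a double bond, O8-C6 drops to a single bond, and C1-C7 drops to a single bond.

The structures show how these changes belong to one chain. In the reactant, O3 is bonded to silicon and to C7, and C7 carries the trifluoromethyl group and a double bond to C1. C1 bears one hydrogen and is joined by a single bond to C6, which carries the carbonyl oxygen O8 and the pyridyl group, a six-membered ring with one nitrogen. Silicon bears two methyl groups and one hydrogen besides its oxygen. Read along the chain O3, C7, C1, C6, O8, the bonds run single, double, single, double. In the product they run double, single, double, single, so every bond of the chain changes its order. As drawn, O3 and C6 stand cis on the double bond of the reactant, and O8 and C7 stand cis on the double bond of the product.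

The carbon skeleton stays as it is: C7 keeps the trifluoromethyl group and C6 keeps the pyridyl group. The carbonyl group of the product therefore stands on C7, next to the trifluoromethyl group, and the silylated oxygen stands on C6, next to the pyridyl group. The ring nitrogen of the pyridyl group bears no label, and none of its bonds is among those that change.

What remains is the height of the barrier for this exchange.

Energies are electronic, at B3LYP-D3(BJ)/def2-SVP; the barrier is counted from the minimum at the reactant end of the path; each number in a solvent rests on single points at the gas-phase geometries and is set against the gas phase; 0.5 kcal/mol or less counts as about the same.

The transfer of Si5 from O3 to O8 has, in the calculation, a barrier of 9.1 kcal/mol in the gas phase.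

In the conductor-like model acetonitrile lowers the barrier by 0.1 kcal/mol and toluene leaves it unchanged to the tenth of a kcal/mol: both count as about the same as in the gas phase.

In SMD acetonitrile lowers the barrier by 0.3 kcal/mol and toluene lowers it by 0.1 kcal/mol: both count as about the same as in the gas phase.

For each solvent the two continuum models, the conductor-like one and SMD, give barriers within 0.5 kcal/mol of each other.

Charges are IAO charges.

The labelled atoms are silicon Si5, the two oxygens O3 and O8, and the three chain carbons C1, C6 and C7; at them O8-Si5 forms, O3-Si5 breaks, C6-C1 rises to a double bond, C7-O3 rises to a double bond, O8-C6 drops to a single bond and C1-C7 drops to a single bond.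

Signs aside, the labelled atoms bear about as much charge at the transition state as at the reactant end of the path.

Of every 100 steps computed alike whose labelled atoms bear about as much charge, signs aside, at the transition state, acetonitrile in the conductor-like model lowers the barrier in 46, leaves it about the same in 36 and raises it in 18: this step is one of the 36 with about the same barrier; in SMD acetonitrile leaves this step's barrier about the same.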